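Before any number is quoted for this step, it pays to ask what the number refers to. Start with the structures. The diene `Cl/[CH:8]=[CH:7]/[CH:4]=[CH2:3]` carries a chlorine atom on C8, while its other end, C3, is a plain methylene group. The partner `C[C:6]1=[CH:9]CCC1=O` is a five-membered ring; its C6 bears a methyl group and sits next to the ring carbonyl, and C9 is joined to a ring methylene. In the product `C[C@:6]12C(=O)CC[C@H:9]1[C@H:8](Cl)[CH:7]=[CH:4][CH2:3]2`, C3-C6 is a new bond and C8-C9 is a new bond. C3-C4, C7-C8 and C6-C9 each drop to a single bond, and C4-C7 rises to a double bond. At the transition state the reacting atoms form a ring of six atoms, and the approach is exo.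

How high is the saddle point, and in which kind of energy, from which zero, at which level? A convention has to be fixed at this point: the level is ωB97M-V/def2-TZVP//B3LYP-D3(BJ)/def2-SVP in the gas phase and the energies are given in electronic energy, unless something else is named; a barrier is counted from the separated molecules. Under that convention the calculation gives a barrier of 22.0 kcal/mol in electronic energy above the separated molecules at ωB97M-V/def2-TZVP//B3LYP-D3(BJ)/def2-SVP in the gas phase.

What does a bare electronic energy leave out? Zero-point energy is the vibrational energy that a molecule keeps even in its lowest state. With it included, the same saddle point stands at a barrier of 24.0 kcal/mol in electronic energy with zero-point energy above the separated molecules at ωB97M-V/def2-TZVP//B3LYP-D3(BJ)/def2-SVP in the gas phase. And with the thermal terms? The enthalpy count comes out as a barrier of 23.0 kcal/mol in enthalpy above the separated molecules at ωB97M-V/def2-TZVP//B3LYP-D3(BJ)/def2-SVP in the gas phase. What does the step to free energy do? The answer is a barrier of 38.3 kcal/mol in free energy (harmonic, 1 atm) above the separated molecules at ωB97M-V/def2-TZVP//B3LYP-D3(BJ)/def2-SVP in the gas phase. Does the handling of the low modes matter? The optimised structures then yield a barrier of 38.5 kcal/mol in free energy (low modes after Grimme, 1 atm) above the separated molecules at ωB97M-V/def2-TZVP//B3LYP-D3(BJ)/def2-SVP in the gas phase.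

Next, what happens when the geometries are kept and the level is exchanged? Side by side, on the geometries optimised at B3LYP-D3(BJ)/def2-SVP, the saddle point's and those of the minima on both sides, the barrier in electronic energy above the separated molecules in the gas phase comes to 15.6 kcal/mol at B3LYP-D3(BJ)/def2-SVP, 18.1 kcal/mol at M06-2X/6-31G(d), 14.0 kcal/mol at PBE0-D3(BJ)/def2-SVP and 22.0 kcal/mol at ωB97M-V/def2-TZVP. Against the level of the geometry itself, going from B3LYP-D3(BJ)/def2-SVP to M06-2X/6-31G(d)//B3LYP-D3(BJ)/def2-SVP, in electronic energy in the gas phase, raises the barrier, counted from the separated molecules, by 2.5 kcal/mol. In the other case, going from B3LYP-D3(BJ)/def2-SVP to PBE0-D3(BJ)/def2-SVP//B3LYP-D3(BJ)/def2-SVP, in electronic energy in the gas phase, lowers the barrier, counted from the separated molecules, by 1.5 kcal/mol.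

Does a surrounding medium move the number? For the one continuum picture of acetonitrile, going from the gas phase to a conductor-like polarizable continuum model of acetonitrile at B3LYP-D3(BJ)/def2-SVP, in electronic energy, moves the barrier, counted from the separated molecules, by 0.5 kcal/mol, which counts as about the same. For the other, going from the gas phase to the SMD (solvation model based on density) continuum model of acetonitrile at B3LYP-D3(BJ)/def2-SVP, in electronic energy, moves the barrier, counted from the separated molecules, by 0.6 kcal/mol, which counts as about the same. For toluene, going from the gas phase to a conductor-like polarizable continuum model of toluene at B3LYP-D3(BJ)/def2-SVP, in electronic energy, moves the barrier, counted from the separated molecules, by 0.3 kcal/mol, which counts as about the same, whereas going from the gas phase to the SMD (solvation model based on density) continuum model of toluene at B3LYP-D3(BJ)/def2-SVP, in electronic energy, raises the barrier, counted from the separated molecules, by 1.1 kcal/mol.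

One choice remains, the standard state. Computed for the other one, the same saddle point has a barrier of 36.6 kcal/mol in free energy (low modes after Grimme, 1 M) above the separated molecules at ωB97M-V/def2-TZVP//B3LYP-D3(BJ)/def2-SVP in the gas phase.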